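The forecaster thought at once of the ring and of what it should pay to react. The two molecules and their product stand in one line: `O=c1o[cH:4][cH:1][cH:7][cH:2]1.FC(F)(F)[CH:6]=[CH2:3]>>O=C1O[C@@H:4]2[CH:1]=[CH:7][C@H:2]1[CH2:3][C@@H:6]2C(F)(F)F`. The step drawn here, read from left to right, is a Diels-Alder reaction of a 2-pyrone with an alkene. Partner A is `O=c1[cH:2][cH:7][cH:1][cH:4]o1`, which bears C1, C2, C4 and C7, and partner B is `[CH2:3]=[CH:6]C(F)(F)F`, which bears C3 and C6.

What must change can be read off the drawing. Two bonds form, C2-C3 and C4-C6, and they tie the methylene end C3 and the carbon C6 to the two ends of the four-carbon stretch C4, C1, C7, C2 in the ring. C4 is attached to the ring oxygen, and C2 is attached to the carbon of the carbonyl group. C6 bears the trifluoromethyl group. In the product C7-C1 rises to a double bond, while C2-C7, C1-C4 and C3-C6 each drops to a single bond. The ester group stays behind as a bridge across the new bicycle.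

How high should the climb be? The forecaster reasoned that the ring would have to give up its delocalization and that the partners together would have to pyramidalize four carbons at once. It thought the trifluoromethyl group would help through its inductive pull. It reasoned that an alkene with no conjugating acceptor would give only a moderate electronic match. A barrier like that of such a ring with an ordinary activated alkene was expected from all this.

Which new bond should be the shorter one? The forecaster reasoned that C3 would carry the larger share of the accepting orbital. It argued that C2 should be the more nucleophilic end of the ring because it stood remote from the oxygen. The pairing of C2 with C3 should be the strongest, so C2-C3 should be the shorter bond at the transition state. C4-C6 was expected to stay noticeably longer, kept back by the trifluoromethyl group on C6.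

And what should the transition state look like? The forecaster judged that a moderately exothermic step paying for lost delocalization would pass through a central transition state.

What does the calculation say of the energies? The level is ωB97M-V/def2-TZVP//B3LYP-D3(BJ)/def2-SVP in the gas phase, the energies are given in electronic energy with zero-point energy and a barrier is counted from the complex of the two partners, unless something else is named. For the frontier orbitals of the two partners, the gap from the HOMO of partner B to the LUMO of partner A at B3LYP-D3(BJ)/def2-SVP, 6.5 eV, is larger than the gap from the HOMO of partner A to the LUMO of partner B at B3LYP-D3(BJ)/def2-SVP, 5.9 eV.

What does it cost to bring the partners into shape? The 20.4 kcal/mol of electronic energy to distort partner A, the 12.6 kcal/mol of electronic energy to distort partner B and the electronic interaction energy of -16.9 kcal/mol between them add up to the barrier of 16.1 kcal/mol in electronic energy above the separated molecules at B3LYP-D3(BJ)/def2-SVP in the gas phase. The net energy of the step is a reaction energy of -23.2 kcal/mol in electronic energy with zero-point energy between the minima at the two ends of the path at ωB97M-V/def2-TZVP//B3LYP-D3(BJ)/def2-SVP in the gas phase. For the step as a whole the calculation arrives at a barrier that comes to 26.4 kcal/mol in electronic energy with zero-point energy above the complex of the two partners at ωB97M-V/def2-TZVP//B3LYP-D3(BJ)/def2-SVP in the gas phase. The blind forecast of 26.0 kcal/mol for the barrier in electronic energy with zero-point energy above the complex of the two partners at ωB97M-V/def2-TZVP//B3LYP-D3(BJ)/def2-SVP in the gas phase was 0.4 kcal/mol too low, which counts as a hit.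

Where do the new bonds stand at the saddle point? The optimised structure has C2-C3 at 2.20 Å at the transition state. The forecast of 2.15 Å for C2-C3 was 0.05 Å too short, which counts as a hit. The same geometry has C4-C6 at 2.23 Å. The forecast of 2.40 Å for C4-C6 was 0.17 Å too long. For scale, the finished bonds are C2-C3 at 1.56 Å at the product end of the path and C4-C6 at 1.55 Å.

What has happened to the old bonds by then? The charges are IAO charges and the bond orders are of Wiberg's kind, in the IAO basis, at B3LYP-D3(BJ)/def2-SVP. Inside the ring the calculation shows a bond order of 1.49 for C7-C1 at the transition state, a bond order of 1.36 for C2-C7 and a bond order of 1.35 for C1-C4. The link between the two alkene carbons shows a bond order of 1.47 for C3-C6.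

How far have the new bonds come? They carry a bond order of 0.39 for C2-C3 and a bond order of 0.36 for C4-C6. The path has a single stage, and along the path C2-C3 and C4-C6 change together. C2-C3 stands at 40% of its change in bond order at the transition state, and C4-C6 stands at 38% of its change in bond order. On average the two forming bonds stand at 39% of their change in bond order. The blind forecast that the transition state would be central does not hold: the saddle point is early.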